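`Fc1ccc([C:8]#[N+:2][O-:9])cc1.C[C:4]#[C:1]C=O`

Five atoms make up the ring in which the bonds change at the saddle point: C8, N2 and O9 of `Fc1ccc([C:8]#[N+:2][O-:9])cc1`, and C1 and C4 of `C[C:4]#[C:1]C=O`. The three atoms of the nitrile oxide lie in a row, with the fluorophenyl group on C8 and the formal negative charge on O9. In the alkyne, C1 carries the aldehyde group and C4 the methyl group.

Which bonds must be made? C8-C1 forms and O9-C4 forms, and with them a five-membered heterocycle is closed in `C[c:4]1[o:9][n:2][c:8](-c2ccc(F)cc2)[c:1]1C=O`. In that product the fluorophenyl group and the aldehyde group stand on neighbouring ring carbons, and the methyl group stands on the carbon next to the ring oxygen.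

Where do the structures come from? The saddle point, the two separate starting molecules and the product were each optimised at B3LYP-D3(BJ)/def2-SVP in the gas phase. Every other level is an energy evaluation on those same structures.

What is open, then? How high is the barrier at the level of the geometries? What does the same functional give once its dispersion term is left out? What does a second functional with the dispersion term give?

A convention is needed before any energy is named: unless something else is named, an energy here is an electronic energy at B3LYP-D3(BJ)/def2-SVP in the gas phase, and a barrier is counted from the separated molecules.

How high is the climb at each of the three levels? According to the calculation, on the geometries optimised at B3LYP-D3(BJ)/def2-SVP, the saddle point's and those of the minima on both sides, the barrier in electronic energy above the separated molecules in the gas phase comes to 7.4 kcal/mol at B3LYP-D3(BJ)/def2-SVP, 14.5 kcal/mol at B3LYP/def2-SVP and 7.7 kcal/mol at PBE0-D3(BJ)/def2-SVP.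

What of the energy of the whole reaction? The ring closure comes with a -84.4 kcal/mol reaction energy in electronic energy between the separate, relaxed molecules of the two sides at B3LYP-D3(BJ)/def2-SVP in the gas phase. Next to it stands a -76.7 kcal/mol reaction energy in electronic energy between the separate, relaxed molecules of the two sides at B3LYP/def2-SVP//B3LYP-D3(BJ)/def2-SVP in the gas phase. The remaining single point yields a -91.8 kcal/mol reaction energy in electronic energy between the separate, relaxed molecules of the two sides at PBE0-D3(BJ)/def2-SVP//B3LYP-D3(BJ)/def2-SVP in the gas phase.

What does the dispersion term do to the barrier? Computed for this saddle point, at B3LYP-D3(BJ)/def2-SVP, in electronic energy, the D3(BJ) dispersion term lowers the barrier, counted from the separated molecules, by 7.1 kcal/mol.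

And what does the change of functional do? For this step, going from B3LYP-D3(BJ)/def2-SVP to PBE0-D3(BJ)/def2-SVP//B3LYP-D3(BJ)/def2-SVP, in electronic energy in the gas phase, moves the barrier, counted from the separated molecules, by 0.3 kcal/mol, which counts as about the same.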